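Start with the drawing: `[cH:6]1[cH:7][n:10][n:8][cH:4][n:5]1.C1CC1[CH:9]=[CH2:1]>>C1CC1[C@H:9]1[C@H:4]2[N:8]=[N:10][C@H:7]([CH:6]=[N:5]2)[CH2:1]1`. The ring `[cH:6]1[cH:7][n:10][n:8][cH:4][n:5]1` holds three nitrogens, and its two reacting carbons both have nitrogen beside them: C4 sits between N5 and N8, and C7 sits between C6 and N10. The alkene `[CH2:1]=[CH:9]C1CC1` carries a cyclopropyl group on C9, while the hydrogen member uses `[CH2:1]=[CH2:9]`, with a plain hydrogen in that place. Two bonds form, C7-C1 and C4-C9. The one change therefore sits directly on an atom that gains a bond.

From these structures the forecaster reasoned that the ring nitrogens would pull electron density out of the ring and that the alkene would do the donating. It reasoned that a cyclopropyl group would make the alkene a noticeably better donor, and that should favour a lower barrier. The forecaster judged the placement of the group on C9 to be less favourable. The forecaster expected the cyclopropyl member to have the lower barrier, by a gap smaller than a well-placed group would give.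

Barriers are counted from the separated molecules; unless something else is named they are given in electronic energy, in the gas phase, at ωB97M-V/def2-TZVP//B3LYP-D3(BJ)/def2-SVP. On the order of the two members, the blind forecast that the cyclopropyl member would have the lower barrier does not hold: the barrier in electronic energy above the separated molecules at ωB97M-V/def2-TZVP//B3LYP-D3(BJ)/def2-SVP in the gas phase for the hydrogen member, 18.3 kcal/mol, is lower than that for the cyclopropyl member, 19.8 kcal/mol. As for the size of the difference, the blind forecast of 2.0 kcal/mol for the gap by which the cyclopropyl member would lie below the other, both barriers taken in electronic energy above the separated molecules at ωB97M-V/def2-TZVP//B3LYP-D3(BJ)/def2-SVP in the gas phase, came out 3.5 kcal/mol too large. Going from the hydrogen on C9 to the cyclopropyl group, the barrier in electronic energy above the separated molecules at ωB97M-V/def2-TZVP//B3LYP-D3(BJ)/def2-SVP in the gas phase of the cyclopropyl member lies 1.5 kcal/mol above that of the hydrogen member. Beside that stands a second pair of barriers: the barrier in electronic energy above the separated molecules at B3LYP-D3(BJ)/def2-SVP in the gas phase for the hydrogen member, 14.9 kcal/mol, is lower than that for the cyclopropyl member, 16.2 kcal/mol.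

Now the saddle points. Bond orders are Wiberg bond orders in the IAO basis, at B3LYP-D3(BJ)/def2-SVP. The group stands on C9. The next bond to ask about is C4-C9. In length, C4-C9 at the transition state of the cyclopropyl member, 2.18 Å, is longer than that bond at the transition state of the hydrogen member, 2.13 Å. In bond order, the share of its change in bond order that C4-C9 has made at the transition state of the hydrogen member, 41%, and that at the transition state of the cyclopropyl member, 39%, are about the same.

The other new bond is C7-C1, at the methylene end of the double bond. For its distance, C7-C1 at the transition state of the hydrogen member, 2.16 Å, is longer than that bond at the transition state of the cyclopropyl member, 2.09 Å. Its bond order reads differently from that of its partner bond: the share of its change in bond order that C7-C1 has made at the transition state of the cyclopropyl member, 46%, is larger than that at the transition state of the hydrogen member, 40%. Within the cyclopropyl member, C7-C1 at the transition state of the cyclopropyl member, 2.09 Å, is shorter than C4-C9, 2.18 Å. Within the hydrogen member, C4-C9 and C7-C1 are about equally far along at the transition state of the hydrogen member. The transition state is central in both members.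

The product of the cyclopropyl member is `[CH:6]1=[N:5][C@@H:4]2[N:8]=[N:10][C@H:7]1[CH2:1][C@H:9]2C1CC1`, drawn with a double bond between N10 and N8 and another between C6 and N5. For the step as a whole, the reaction energy in electronic energy between the separate, relaxed molecules of the two sides at ωB97M-V/def2-TZVP//B3LYP-D3(BJ)/def2-SVP in the gas phase for the hydrogen member, -21.1 kcal/mol, is lower than that for the cyclopropyl member, -19.3 kcal/mol.

And the C7-C1 distance at the transition state: does it go along with the barrier here?

In this pair the lower barrier in electronic energy above the separated molecules at ωB97M-V/def2-TZVP//B3LYP-D3(BJ)/def2-SVP in the gas phase goes with the longer C7-C1 distance at the transition state.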